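`CCC[C@@:9]1([N:5](C)C)[N:6]=[N:3]1`

I start with the bonds that have to break: C9-N6 and C9-N3, in `CCC[C@@:9]1([N:5](C)C)[N:6]=[N:3]1>>CCC[C:9][N:5](C)C.[N:6]#[N:3]`. Both of them sit on C9. No bond is drawn as new on the right side. I write that down and move to the atoms.

The reactant `CCC[C:9]1([N:5](C)C)[N:6]=[N:3]1` holds a three-membered ring. Its members are C9, N6 and N3. C9 also carries N5 and a propyl chain. N5 carries two methyl groups. That makes four bonds at C9 on the left side. On the right side stand two molecules. One is `CCC[C:9][N:5](C)C`, where C9 keeps N5 and the propyl chain and has two bonds. The other is `[N:6]#[N:3]`, which holds N6 and N3. N6-N3 is drawn double on the left side and triple on the right side. C9-N5 is drawn single on both sides. The chain and the two methyl groups carry no label, and I leave them aside. I see no formal charge on any atom, left or right. Every atom on the left reappears on the right, so the two sides balance. I name the step now. As drawn, from left to right, this step is a loss of dinitrogen from a diazirine to a carbene.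

That settles what the drawing tells me. The rest needs numbers, so I fix my terms now. What follows is electronic energy at B3LYP-D3(BJ)/def2-SVP in the gas phase wherever nothing else is named, with each barrier counted from the minimum at the reactant end of the path. Bond orders are Wiberg bond orders in the IAO basis and charges are IAO charges.

I put my eye on the two bonds at C9, C9-N6 and C9-N3. 1% into the stretch of the path in which the bonds change, the electronic energy at B3LYP-D3(BJ)/def2-SVP in the gas phase stands at 6.6 kcal/mol above the minimum at the reactant end of the path; C9-N6 is 1.63 Å long (bond order 0.81), C9-N3 is 1.49 Å long (0.94).

I stay with the ring atoms C9, N6 and N3. Where does the transition state lie? The transition state lies at 22% of the stretch of the path in which the bonds change.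

How high is the barrier to it? The calculation finds a 17.1 kcal/mol barrier in electronic energy above the minimum at the reactant end of the path at B3LYP-D3(BJ)/def2-SVP in the gas phase. Right beside it I set a 19.7 kcal/mol barrier in electronic energy above the minimum at the reactant end of the path at ωB97M-V/def2-TZVP//B3LYP-D3(BJ)/def2-SVP in the gas phase.

What position does the transition state take when I judge it by the bonds? Judged by how far the bond changes have come at the transition state, 32% on average (under 40% early, over 60% late), the transition state is early; the per cent of the stretch says where it lies on the way, which is another measure. Along the path the bonds change in one stage.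

I walk on along the path. My eye goes back to C9-N6 and C9-N3. 97% into the stretch of the path in which the bonds change, the electronic energy at B3LYP-D3(BJ)/def2-SVP in the gas phase stands at 10.6 kcal/mol below the minimum at the reactant end of the path; C9-N6 is 2.83 Å long (bond order 0.05), C9-N3 is 2.59 Å long (0.06). At 97% of that stretch the path is not yet at its end: the energy there lies 6.5 kcal/mol above the minimum at the product end of the path. The step has a reaction energy in electronic energy between the minima at the two ends of the path at B3LYP-D3(BJ)/def2-SVP in the gas phase that comes to -17.1 kcal/mol.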